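In the drawn reaction `COc1ccc([C@@:9]2(C)[CH2:4][CH:3]=[N:2]2)cc1>>COc1ccc(/[C:9](C)=[N:2]/[CH:3]=[CH2:4])cc1`, one bond has to break: C4-C9, the ring bond joining the methylene carbon C4 to C9, the carbon that carries the methyl group and the methoxy-substituted aryl ring. No new pair of atoms becomes bonded. Among the bonds that remain, C4-C3 rises to a double bond. N2-C9 also rises to a double bond, and C3-N2 drops to a single bond. The reactant is a four-membered ring with one nitrogen atom in it. The product is an open chain in which that nitrogen links a vinyl group to the carbon bearing the methyl group and the aryl ring. The step drawn here, read from left to right, is a four-electron ring opening of a 1-azetine.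

How high is the saddle point between these two structures? And how does that height read in each kind of energy in which it can be quoted? The level is ωB97M-V/def2-TZVP//B3LYP-D3(BJ)/def2-SVP in the gas phase and the energies are given in electronic energy, unless something else is named; a barrier is counted from the reactant at its lowest located minimum. For the opening of `COc1ccc([C@@]2(C)CC=N2)cc1`, the calculation finds a barrier of 34.1 kcal/mol in electronic energy above the reactant at its lowest located minimum at ωB97M-V/def2-TZVP//B3LYP-D3(BJ)/def2-SVP in the gas phase.

What becomes of that figure with the vibrational zero-point term included? The same saddle point stands at a barrier of 32.7 kcal/mol in electronic energy with zero-point energy above the reactant at its lowest located minimum at ωB97M-V/def2-TZVP//B3LYP-D3(BJ)/def2-SVP in the gas phase. For the correction taken on its own, going from electronic energy to electronic energy with zero-point energy at B3LYP-D3(BJ)/def2-SVP in the gas phase lowers the barrier, counted from the reactant at its lowest located minimum, by 1.4 kcal/mol.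

Enthalpy is the next kind of energy to place. Here the calculation has a barrier of 32.6 kcal/mol in enthalpy above the reactant at its lowest located minimum at ωB97M-V/def2-TZVP//B3LYP-D3(BJ)/def2-SVP in the gas phase. As a shift, going from electronic energy to enthalpy at B3LYP-D3(BJ)/def2-SVP in the gas phase lowers the barrier, counted from the reactant at its lowest located minimum, by 1.5 kcal/mol.

And the free energy? The harmonic treatment yields a barrier of 32.9 kcal/mol in free energy (harmonic, 1 atm) above the reactant at its lowest located minimum at ωB97M-V/def2-TZVP//B3LYP-D3(BJ)/def2-SVP in the gas phase. The matching shift is this: going from electronic energy to free energy (harmonic, 1 atm) at B3LYP-D3(BJ)/def2-SVP in the gas phase lowers the barrier, counted from the reactant at its lowest located minimum, by 1.2 kcal/mol.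

What does the treatment of the low modes do to that number? With them handled by the Grimme scheme, the ring opening has a barrier of 32.8 kcal/mol in free energy (low modes after Grimme, 1 atm) above the reactant at its lowest located minimum at ωB97M-V/def2-TZVP//B3LYP-D3(BJ)/def2-SVP in the gas phase. In shift form, going from electronic energy to free energy (low modes after Grimme, 1 atm) at B3LYP-D3(BJ)/def2-SVP in the gas phase lowers the barrier, counted from the reactant at its lowest located minimum, by 1.3 kcal/mol.

One choice remains open, the reference state. The standard state of a free energy names the reference condition at which every species is taken, a fixed pressure for a gas and a fixed molar concentration for a dissolved species. On the molar reference, the harmonic treatment has a barrier of 32.9 kcal/mol in free energy (harmonic, 1 M) above the reactant at its lowest located minimum at ωB97M-V/def2-TZVP//B3LYP-D3(BJ)/def2-SVP in the gas phase. The Grimme treatment of the low modes on that reference has a barrier of 32.8 kcal/mol in free energy (low modes after Grimme, 1 M) above the reactant at its lowest located minimum at ωB97M-V/def2-TZVP//B3LYP-D3(BJ)/def2-SVP in the gas phase.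

Where does the step lead? It ends at the open chain `C=C/N=C(\C)c1ccc(OC)cc1`. The step has a reaction energy of -6.2 kcal/mol in electronic energy between the minima at the two ends of the path at ωB97M-V/def2-TZVP//B3LYP-D3(BJ)/def2-SVP in the gas phase. The step shows a reaction energy of -12.4 kcal/mol in electronic energy between the minima at the two ends of the path at B3LYP-D3(BJ)/def2-SVP in the gas phase.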